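`CC(C)C1([S@H+:7][Si-:3](C)C)CC1`

Start with the drawing. S7 carries H7 and sits on a cyclopropane carbon that also bears an isopropyl group. Si3, bonded to S7, carries two methyl groups. The formal charges are plus on S7 and minus on Si3. Here is the step as drawn: `CC(C)C1([S@H+:7][Si-:3](C)C)CC1>>CC(C)C1([S:7][SiH:3](C)C)CC1`.

Reading across, S7-H7 breaks and Si3-H7 forms, and on the right-hand side both formal charges are gone. As drawn, from left to right, this step is a shift of a hydrogen from sulfur to silicon in the Lewis adduct of a silylene with a single thiol molecule, the second half of the insertion into the S-H bond, computed in the gas phase.

The saddle point and the minima on both sides were optimised at B3LYP-D3(BJ)/def2-SVP. Every other level here is a single point on those structures. Open questions for later me: how high is the barrier at each level, what is the reaction energy at each, and how far does each barrier stand from the one at the geometry's own level?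

Energies are given in electronic energy at B3LYP-D3(BJ)/def2-SVP in the gas phase and a barrier is counted from the reactant at its lowest located minimum, unless something else is named. The starting number for this hydrogen shift is an 11.1 kcal/mol barrier at B3LYP-D3(BJ)/def2-SVP in the gas phase, in electronic energy, above the reactant at its lowest located minimum. The single points come in a simple order: two other basis sets with the same functional, then two other functionals, each with its own basis set. The first single point carries a 12.5 kcal/mol barrier at B3LYP-D3(BJ)/6-31G(d)//B3LYP-D3(BJ)/def2-SVP in the gas phase, in electronic energy, above the reactant at its lowest located minimum. The second comes out with an 11.9 kcal/mol barrier at B3LYP-D3(BJ)/def2-TZVP//B3LYP-D3(BJ)/def2-SVP in the gas phase, in electronic energy, above the reactant at its lowest located minimum. Changing functional, the calculation gives a 15.7 kcal/mol barrier at ωB97M-V/def2-TZVP//B3LYP-D3(BJ)/def2-SVP in the gas phase, in electronic energy, above the reactant at its lowest located minimum. The remaining single point carries a 13.0 kcal/mol barrier at ωB97X-D/6-311+G(d,p)//B3LYP-D3(BJ)/def2-SVP in the gas phase, in electronic energy, above the reactant at its lowest located minimum.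

Now the two minima, in the same order of levels. The pair of optimised structures has a reaction energy of -52.3 kcal/mol at B3LYP-D3(BJ)/def2-SVP in the gas phase, in electronic energy, between the reactant and the product, each at its lowest located minimum. Next stands a reaction energy of -54.0 kcal/mol at B3LYP-D3(BJ)/6-31G(d)//B3LYP-D3(BJ)/def2-SVP in the gas phase, in electronic energy, between the reactant and the product, each at its lowest located minimum. Then comes a reaction energy of -53.0 kcal/mol at B3LYP-D3(BJ)/def2-TZVP//B3LYP-D3(BJ)/def2-SVP in the gas phase, in electronic energy, between the reactant and the product, each at its lowest located minimum. The fourth entry is a reaction energy of -54.3 kcal/mol at ωB97M-V/def2-TZVP//B3LYP-D3(BJ)/def2-SVP in the gas phase, in electronic energy, between the reactant and the product, each at its lowest located minimum. The series closes with a reaction energy of -55.5 kcal/mol at ωB97X-D/6-311+G(d,p)//B3LYP-D3(BJ)/def2-SVP in the gas phase, in electronic energy, between the reactant and the product, each at its lowest located minimum.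

Back to the barrier, with each single point set beside the geometry's own level. For the first basis set change, from B3LYP-D3(BJ)/def2-SVP to B3LYP-D3(BJ)/6-31G(d)//B3LYP-D3(BJ)/def2-SVP the barrier, counted from the reactant at its lowest located minimum, rises by 1.4 kcal/mol; both barriers are in electronic energy in the gas phase. For the second, from B3LYP-D3(BJ)/def2-SVP to B3LYP-D3(BJ)/def2-TZVP//B3LYP-D3(BJ)/def2-SVP the barrier, counted from the reactant at its lowest located minimum, moves by 0.8 kcal/mol: the two values count as about the same; both barriers are in electronic energy in the gas phase. Turning to the other functionals, from B3LYP-D3(BJ)/def2-SVP to ωB97M-V/def2-TZVP//B3LYP-D3(BJ)/def2-SVP the barrier, counted from the reactant at its lowest located minimum, rises by 4.6 kcal/mol; both barriers are in electronic energy in the gas phase. And for the remaining one, from B3LYP-D3(BJ)/def2-SVP to ωB97X-D/6-311+G(d,p)//B3LYP-D3(BJ)/def2-SVP the barrier, counted from the reactant at its lowest located minimum, rises by 1.9 kcal/mol; both barriers are in electronic energy in the gas phase.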